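`C[N:1]([CH:5]=[O:4])[CH2:9]O`

A ring of four atoms at the saddle point, N1, C5, O4 and C9, holds every bond that changes: `C[N:1]([CH:5]=[O:4])[CH2:9]O>>C/[N:1]=[CH:5]/[O:4][CH2:9]O`. The class of this step gathers steps that start from one molecule, drawn from two public data sets and recomputed at one level, in each of which, as here, a carbon-oxygen bond forms, a carbon-nitrogen bond breaks, a carbon-nitrogen single bond becomes a double bond and a carbon-oxygen double bond becomes a single bond. For the class it counts which bonds change and which of them share an atom, nothing else in the molecule; no member has more than 10 non-hydrogen atoms.

Reactant first: a formamide with a hydroxymethyl arm on nitrogen. N1 carries a methyl group and C9, and its third bond runs to the formyl carbon C5. C5 bears one hydrogen and is doubly bonded to O4. C9 is a methylene carbon with a hydroxyl group on it. In the drawing, O4 and C9 stand at the two ends of the chain O4, C5, N1, C9, and those ends are the atoms that become bonded. C9-N1 breaks and C9-O4 forms: the hydroxymethyl arm passes from nitrogen to oxygen. C5-O4 drops to a single bond, and N1-C5 rises to a double bond. The product is a formimidate: N1 keeps its methyl group beside the new double bond, C5 bears hydrogen and O4, and C9 now sits between two oxygen atoms, O4 and that of the hydroxyl group.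

The two barriers are taken from the minimum at the reactant end of the path; one level serves throughout, B3LYP-D3(BJ)/def2-SVP in the gas phase, for geometries and harmonic frequencies too; in this class one molecule passes through the saddle point. The energy that vibrations keep at absolute zero, the zero-point energy, differs between starting point and saddle point: that difference is added to the electronic barrier. In electronic energy the barrier is 62.7 kcal/mol, with zero-point energy 60.1 kcal/mol: this step's correction comes to -2.6 kcal/mol. 111 steps of the class are counted: their median correction is -2.5 kcal/mol, and four of five run from -2.8 kcal/mol to -1.6 kcal/mol; this step's correction lies inside that range. An estimate for a further step of the class: its electronic barrier with 2.5 kcal/mol taken off, give or take 0.9 kcal/mol; at least four counted steps in five bear that out. Here: 60.2 kcal/mol with the median correction, 60.1 kcal/mol by the calculation: 0.1 kcal/mol apart, inside the margin.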